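The forecaster had before it the drawn structures, the list of bonds that change, the level and the medium of the calculation, and none of its numbers. The reactant `CC(=O)N/[C:2](=[CH:1]/[CH:6]=[CH2:7])[CH:3]=[CH2:8]` is a chain of six carbon atoms running from C7 through C6, C1, C2 and C3 to C8, with three double bonds as drawn and an acetamido group on C2. The product `CC(=O)N[C:2]1=[CH:3][CH2:8][CH2:7][CH:6]=[CH:1]1` is a six-membered ring. The two methylene ends are joined in it, so C7-C8 forms. As drawn, C6-C1 rises to a double bond and C2-C3 rises to a double bond. C7-C6 drops to a single bond, and so do the other two double bonds of the chain. What the drawings do not tell is the height of the barrier, the distance between the two ends at the saddle point, and where on the path that saddle point lies.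

The forecaster reasoned that the unsubstituted parent chain should set the scale of the barrier. It reasoned that the nitrogen lone pair on an inner carbon would feed into the pi system and should take something off that value. The forecaster expected the new bond to be still long at the transition state. On the position it thought that the bond would be only partly made, but it judged that ring folding and rehybridisation would have gone some way by then, so it guessed a central transition state.

Geometry comes first. The optimised saddle point has C7-C8 at 2.26 Å at the transition state, against C7-C8 at 1.53 Å at the product end of the path. For this distance, the blind forecast of 2.15 Å for C7-C8 at the transition state came out 0.11 Å too short, which counts as a hit.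

A word on definitions is needed for the next quantities: charges are IAO charges and bond orders are Wiberg bond orders in the IAO basis, at B3LYP-D3(BJ)/def2-SVP. The new contact carries a bond order of 0.42 for C7-C8 at the transition state. For the three bonds of the chain that give up their double-bond character, the calculation finds a bond order of 1.47 for C7-C6, a bond order of 1.36 for C1-C2 and a bond order of 1.48 for C3-C8. The two bonds lying between them show a bond order of 1.45 for C6-C1 and a bond order of 1.36 for C2-C3. The charges on the two ends can be followed as well: C7 with a charge of -0.29 e at the reactant end of the path goes over into C7 with a charge of -0.28 e at the transition state, and C8 with a charge of -0.26 e at the reactant end of the path into C8 with a charge of -0.26 e at the transition state. As to the course of the path, along the path the bonds change in one stage, and C7-C8 has made 41% of its change in bond order at the transition state. The blind forecast that the transition state would be central holds: the transition state is central.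

The energies remain, and their convention is this: energies are given in electronic energy at PBE0-D3(BJ)/def2-TZVP//B3LYP-D3(BJ)/def2-SVP in the gas phase, unless something else is named, and a barrier is counted from the minimum at the reactant end of the path. The ring closure has a reaction energy in electronic energy between the minima at the two ends of the path at PBE0-D3(BJ)/def2-TZVP//B3LYP-D3(BJ)/def2-SVP in the gas phase that comes to -30.3 kcal/mol. The climb to the saddle point is a barrier in electronic energy above the minimum at the reactant end of the path at PBE0-D3(BJ)/def2-TZVP//B3LYP-D3(BJ)/def2-SVP in the gas phase that comes to 17.3 kcal/mol. Set against that number, the blind forecast of 26.0 kcal/mol for the barrier in electronic energy above the minimum at the reactant end of the path at PBE0-D3(BJ)/def2-TZVP//B3LYP-D3(BJ)/def2-SVP in the gas phase came out 8.7 kcal/mol too high.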